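Question: for the cycloaddition `N#C/[CH:4]=[CH:6]/[CH:3]=[CH2:9].O=[N+]([O-])[CH:8]=[CH2:7]>>N#C[C@H:4]1[CH:6]=[CH:3][CH2:9][CH2:7][C@H:8]1[N+](=O)[O-]`, how does the computed barrier differ among the levels applied to one set of optimised geometries?

Answer. At the saddle point the reacting atoms C9, C3, C6, C4, C8 and C7 form a ring of six atoms, and its shape is endo. The diene `N#C/[CH:4]=[CH:6]/[CH:3]=[CH2:9]` carries a cyano group on C4 and ends in a methylene group at C9. Its partner `O=[N+]([O-])[CH:8]=[CH2:7]` carries a nitro group on C8 and has its methylene end at C7. Reading the drawn structures forward, two bonds form: C9-C7 forms between the two methylene ends, and C4-C8 forms between the two substituted carbons. Inside the diene, C9-C3 drops to a single bond, C6-C4 drops to a single bond, and C3-C6 rises to a double bond. In the nitroalkene, C7-C8 drops to a single bond. The product `N#C[C@H]1C=CCC[C@H]1[N+](=O)[O-]` is a cyclohexene in which the cyano and nitro groups stand on neighbouring ring carbons.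

The saddle point and the minima on both sides were optimised at B3LYP-D3(BJ)/def2-SVP in the gas phase; every other level is a single point on those geometries. Two things are open. By how much does each of the other levels shift the barrier? And how high is the barrier at each of them?

The convention comes before any energy: energies are given in electronic energy at B3LYP-D3(BJ)/def2-SVP in the gas phase, unless something else is named, and a barrier is counted from the separated molecules.

The shifts are taken in the order of the level names, starting with the same basis set. For the cycloaddition treated here, set against B3LYP-D3(BJ)/def2-SVP, B3LYP/def2-SVP//B3LYP-D3(BJ)/def2-SVP raises the barrier, counted from the separated molecules, by 9.7 kcal/mol, both in electronic energy in the gas phase. Next the basis set is changed: set against B3LYP-D3(BJ)/def2-SVP, B3LYP-D3(BJ)/def2-TZVP//B3LYP-D3(BJ)/def2-SVP raises the barrier, counted from the separated molecules, by 4.6 kcal/mol, both in electronic energy in the gas phase. With that second basis set kept, two further levels remain. For one of them, set against B3LYP-D3(BJ)/def2-SVP, M06-2X/def2-TZVP//B3LYP-D3(BJ)/def2-SVP raises the barrier, counted from the separated molecules, by 6.4 kcal/mol, both in electronic energy in the gas phase. For the other, set against B3LYP-D3(BJ)/def2-SVP, ωB97M-V/def2-TZVP//B3LYP-D3(BJ)/def2-SVP raises the barrier, counted from the separated molecules, by 7.7 kcal/mol, both in electronic energy in the gas phase.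

Now the barriers themselves, in the same order of levels. The geometry's own level yields a 10.0 kcal/mol barrier in electronic energy above the separated molecules at B3LYP-D3(BJ)/def2-SVP in the gas phase. The single point with the same basis set comes out as a 19.7 kcal/mol barrier in electronic energy above the separated molecules at B3LYP/def2-SVP//B3LYP-D3(BJ)/def2-SVP in the gas phase. With the second basis set the calculation finds a 14.6 kcal/mol barrier in electronic energy above the separated molecules at B3LYP-D3(BJ)/def2-TZVP//B3LYP-D3(BJ)/def2-SVP in the gas phase. Then comes a 16.4 kcal/mol barrier in electronic energy above the separated molecules at M06-2X/def2-TZVP//B3LYP-D3(BJ)/def2-SVP in the gas phase. The remaining single point has a 17.7 kcal/mol barrier in electronic energy above the separated molecules at ωB97M-V/def2-TZVP//B3LYP-D3(BJ)/def2-SVP in the gas phase.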